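In `Br/[CH:3]=[CH:2]/[CH:6]=[CH2:7]` a bromine atom sits on C3, one end of a four-carbon chain, and the other end, C7, is a bare methylene end. In `O=C1OCC[C:4]1=[CH2:9]` a ring of five atoms holds an ester group, and C4 is the ring carbon next to the carbonyl carbon. C4 carries the methylene end C9 and bears no hydrogen.

The two molecules combine as `Br/[CH:3]=[CH:2]/[CH:6]=[CH2:7].O=C1OCC[C:4]1=[CH2:9]>>O=C1OCC[C@:4]12[CH2:7][CH:6]=[CH:2][C@@H:3](Br)[CH2:9]2`. As drawn, from left to right, this step is a Diels-Alder reaction.

What changes can be read from the two sides. Two bonds form, C7-C4 and C3-C9. C6-C2 rises to a double bond, while C7-C6, C2-C3 and C4-C9 each drop to a single bond. In the product a new ring of six atoms runs through C4, C7, C6, C2, C3 and C9, and C4 also stays in the ring of five atoms.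

Where were the structures found? The saddle point and the minima on both sides were optimised at B3LYP-D3(BJ)/def2-SVP, and every other level here is a single-point energy on those structures. At this saddle point the reacting atoms form a ring of six atoms, in the exo arrangement.

How far does the barrier differ from level to level, and how high is it at each one? And what does each level give for the reaction energy? Unless something else is named, an energy here is an electronic energy at B3LYP-D3(BJ)/def2-SVP in the gas phase and a barrier is counted from the separated molecules.

Now the shifts. The level to begin with keeps its functional and changes the basis set. From B3LYP-D3(BJ)/def2-SVP to B3LYP-D3(BJ)/6-31G(d)//B3LYP-D3(BJ)/def2-SVP the barrier, counted from the separated molecules, moves by 0.4 kcal/mol: the two values count as about the same; both barriers are in electronic energy in the gas phase.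

The next level has that same basis set and leaves out the dispersion term. From B3LYP-D3(BJ)/def2-SVP to B3LYP/6-31G(d)//B3LYP-D3(BJ)/def2-SVP the barrier, counted from the separated molecules, rises by 11.1 kcal/mol; both barriers are in electronic energy in the gas phase.

The remaining level has another functional and another basis set. From B3LYP-D3(BJ)/def2-SVP to ωB97M-V/def2-TZVP//B3LYP-D3(BJ)/def2-SVP the barrier, counted from the separated molecules, rises by 6.3 kcal/mol; both barriers are in electronic energy in the gas phase.

How high, then, is the barrier itself? The geometry's own level gives an 11.3 kcal/mol barrier in electronic energy above the separated molecules at B3LYP-D3(BJ)/def2-SVP in the gas phase. Next in the same order comes a 10.9 kcal/mol barrier in electronic energy above the separated molecules at B3LYP-D3(BJ)/6-31G(d)//B3LYP-D3(BJ)/def2-SVP in the gas phase. The third value is a 22.4 kcal/mol barrier in electronic energy above the separated molecules at B3LYP/6-31G(d)//B3LYP-D3(BJ)/def2-SVP in the gas phase. The calculation closes the series with a 17.6 kcal/mol barrier in electronic energy above the separated molecules at ωB97M-V/def2-TZVP//B3LYP-D3(BJ)/def2-SVP in the gas phase.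

What separates the two ends of the step? The geometry's own level has a reaction energy of -49.1 kcal/mol in electronic energy between the separate, relaxed molecules of the two sides at B3LYP-D3(BJ)/def2-SVP in the gas phase. Beside it stands a reaction energy of -49.1 kcal/mol in electronic energy between the separate, relaxed molecules of the two sides at B3LYP-D3(BJ)/6-31G(d)//B3LYP-D3(BJ)/def2-SVP in the gas phase. The third entry is a reaction energy of -38.1 kcal/mol in electronic energy between the separate, relaxed molecules of the two sides at B3LYP/6-31G(d)//B3LYP-D3(BJ)/def2-SVP in the gas phase. The fourth is a reaction energy of -49.9 kcal/mol in electronic energy between the separate, relaxed molecules of the two sides at ωB97M-V/def2-TZVP//B3LYP-D3(BJ)/def2-SVP in the gas phase.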